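`C[CH:4]=[N+:7]=[N-:8].COC(=O)C[C:6]#[C:2]C`

Both reactions start from the same diazo compound, `C[CH:4]=[N+:7]=[N-:8]`, and both join it to an alkyne that carries a methyl group on C2. In each, two bonds form, C4-C6 and N8-C2, and a ring of five atoms closes, built from C4, N7, N8, C2 and C6. In the same step C4-N7 drops to a single bond, and C6-C2 goes from a triple to a double bond. The ring product keeps the methyl groups on C4 and C2 in both cases.

One group differs, and it stands on C6. The (methoxycarbonyl)methyl member is drawn as `C[CH:4]=[N+:7]=[N-:8].COC(=O)C[C:6]#[C:2]C>>COC(=O)C[C:6]1=[C:2](C)[N:8]=[N:7][C@H:4]1C`, and the oxazol-2-yl member as `C[CH:4]=[N+:7]=[N-:8].C[C:2]#[C:6]c1ncco1>>C[C@@H:4]1[N:7]=[N:8][C:2](C)=[C:6]1c1ncco1`. In the former, a methylene separates C6 from the ester group. In the latter, the oxazole ring is bonded directly to C6, through the ring carbon between its nitrogen and its oxygen. C6 gains a bond in this step, and the change therefore sits on a reacting atom and on neither a neighbour nor a remote position.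

Three matters are open. How high is the barrier in each member? Does the exchange act on the bond at C6 alone, or on N8-C2 as well? And does it alter where the step ends?

The setting, unless another is named: electronic energy, ωB97M-V/def2-TZVP//B3LYP-D3(BJ)/def2-SVP, the gas phase; a barrier is measured from the complex of the two partners. In the calculation, going from the (methoxycarbonyl)methyl member to the oxazol-2-yl member lowers the barrier in electronic energy above the complex of the two partners at ωB97M-V/def2-TZVP//B3LYP-D3(BJ)/def2-SVP in the gas phase by 5.7 kcal/mol, from 20.5 kcal/mol to 14.8 kcal/mol.

The transition states come next, beginning with their place along the path: the transition state is early in both members. The bonds themselves need a measure. Bond orders are Wiberg bond orders in the IAO basis, at B3LYP-D3(BJ)/def2-SVP. C4-C6 is the bond on the carbon that carries the changed group, and it is the one to ask about at the outset. N8-C2 is the bond on the carbon with the methyl group, and it is the next. How far has each come in the one member and in the other, and how evenly do the two change? The two members are about the same in the mean share of their change in bond order that the two forming bonds have made, the share of its change in bond order that C4-C6 has made, the share of its change in bond order that N8-C2 has made and the synchronicity, all at the transition state.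

Where does each path end? For the two ring products, the computed result is this comparison: the reaction energy in electronic energy between the minima at the two ends of the path at ωB97M-V/def2-TZVP//B3LYP-D3(BJ)/def2-SVP in the gas phase for the (methoxycarbonyl)methyl member, -55.4 kcal/mol, is higher than that for the oxazol-2-yl member, -58.7 kcal/mol.

One further pair of barriers comes from the level used for the geometries. In the calculation, the (methoxycarbonyl)methyl member has an 18.6 kcal/mol barrier in electronic energy above the complex of the two partners at B3LYP-D3(BJ)/def2-SVP in the gas phase for the (methoxycarbonyl)methyl member. Beside it, the oxazol-2-yl member shows a 13.9 kcal/mol barrier in electronic energy above the complex of the two partners at B3LYP-D3(BJ)/def2-SVP in the gas phase for the oxazol-2-yl member.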